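Look at the step on the board before anything else: `CCOC(=O)c1ccc[c:9]([O:1][C:6](SC)=[S:7])c1>>CCOC(=O)c1ccc[c:9]([S:7][C:6](SC)=[O:1])c1`. What sits on the reacting atoms? C9 is a carbon of the benzene ring, and one ring carbon separates it from the ring carbon that carries the ethyl ester group. On the left, C9 holds O1 and O1 holds C6. That C6 has S7 on it through a double bond, and it also carries a sulfur bearing a methyl group. And on the right? Now S7 stands on C9, and O1 is the atom doubly bonded to C6. The sulfur with its methyl group stays on C6, and the ester group stays on the ring.

Which bonds have to change? C9-O1 breaks and C9-S7 forms. O1-C6 rises to a double bond, and C6-S7 drops to a single bond. You can read all of that off the drawing with no computer at hand. As drawn, from left to right, this step is a 1,3 shift of an aryl group from oxygen to sulfur in O-aryl thiono compounds.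

Now to the calculation. The saddle point and the minima on both sides were optimised at B3LYP-D3(BJ)/def2-SVP, in the gas phase. Every other level you meet here is a single point on those same structures. Two questions are open. How high is the barrier at each level? And how far does the number differ from one level to the next? Unless something else is named, an energy here is an electronic energy at B3LYP-D3(BJ)/def2-SVP in the gas phase and a barrier is counted from the reactant at its lowest located minimum.

Take the shifts first, one level at a time. Begin with the level that carries the basis set of the geometry's own level. In electronic energy in the gas phase, the change from B3LYP-D3(BJ)/def2-SVP to B3LYP/def2-SVP//B3LYP-D3(BJ)/def2-SVP moves the barrier, counted from the reactant at its lowest located minimum, by 0.3 kcal/mol: the two values count as about the same. Then comes a level with another basis set. In electronic energy in the gas phase, the change from B3LYP-D3(BJ)/def2-SVP to B3LYP-D3(BJ)/6-31G(d)//B3LYP-D3(BJ)/def2-SVP moves the barrier, counted from the reactant at its lowest located minimum, by 0.8 kcal/mol: the two values count as about the same. Now a level with another functional in its name. In electronic energy in the gas phase, the change from B3LYP-D3(BJ)/def2-SVP to M06-2X/6-311+G(d,p)//B3LYP-D3(BJ)/def2-SVP raises the barrier, counted from the reactant at its lowest located minimum, by 3.3 kcal/mol. Two levels remain, and they share one functional and differ in basis set. In electronic energy in the gas phase, the change from B3LYP-D3(BJ)/def2-SVP to ωB97X-D/6-311+G(d,p)//B3LYP-D3(BJ)/def2-SVP raises the barrier, counted from the reactant at its lowest located minimum, by 1.6 kcal/mol. For its partner, the answer runs the same way round in form. In electronic energy in the gas phase, the change from B3LYP-D3(BJ)/def2-SVP to ωB97X-D/def2-TZVP//B3LYP-D3(BJ)/def2-SVP raises the barrier, counted from the reactant at its lowest located minimum, by 2.0 kcal/mol.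

That leaves the barriers themselves. How high are they, level by level? One set of structures, the saddle point and the minima on both sides as optimised at B3LYP-D3(BJ)/def2-SVP, gives a barrier in electronic energy above the reactant at its lowest located minimum in the gas phase of 40.1 kcal/mol at B3LYP-D3(BJ)/def2-SVP, 40.4 kcal/mol at B3LYP/def2-SVP, 39.3 kcal/mol at B3LYP-D3(BJ)/6-31G(d), 43.4 kcal/mol at M06-2X/6-311+G(d,p), 41.7 kcal/mol at ωB97X-D/6-311+G(d,p) and 42.1 kcal/mol at ωB97X-D/def2-TZVP.

Finally, the two ends of the step. Where does the product lie against the reactant? For the step you get a -13.4 kcal/mol reaction energy in electronic energy between the reactant and the product, each at its lowest located minimum at B3LYP-D3(BJ)/def2-SVP in the gas phase, and then a -13.1 kcal/mol reaction energy in electronic energy between the reactant and the product, each at its lowest located minimum at B3LYP/def2-SVP//B3LYP-D3(BJ)/def2-SVP in the gas phase. Next come a -13.2 kcal/mol reaction energy in electronic energy between the reactant and the product, each at its lowest located minimum at B3LYP-D3(BJ)/6-31G(d)//B3LYP-D3(BJ)/def2-SVP in the gas phase and a -13.7 kcal/mol reaction energy in electronic energy between the reactant and the product, each at its lowest located minimum at M06-2X/6-311+G(d,p)//B3LYP-D3(BJ)/def2-SVP in the gas phase. The remaining two are a -15.3 kcal/mol reaction energy in electronic energy between the reactant and the product, each at its lowest located minimum at ωB97X-D/6-311+G(d,p)//B3LYP-D3(BJ)/def2-SVP in the gas phase and a -15.6 kcal/mol reaction energy in electronic energy between the reactant and the product, each at its lowest located minimum at ωB97X-D/def2-TZVP//B3LYP-D3(BJ)/def2-SVP in the gas phase.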